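`CC(=O)[C:1]#[N+:6][O-:2].c1cncc([C:3]#[CH:9])c1`

The bonds to make are C1-C9 and O2-C3, and the scheme to find them in is `CC(=O)[C:1]#[N+:6][O-:2].c1cncc([C:3]#[CH:9])c1>>CC(=O)[c:1]1[n:6][o:2][c:3](-c2cccnc2)[cH:9]1`. As drawn, from left to right, this step is a 1,3-dipolar cycloaddition of a nitrile oxide to an alkyne.

Nothing on that scheme is broken outright, which is the plain thing a synthetic chemist notices: every atom of both partners stays in the product. The left-hand partner, `CC(=O)[C:1]#[N+:6][O-:2]`, is a nitrile oxide carrying an acetyl group. The carbonyl carbon of that acetyl group is bonded directly to C1, and C1 is tied to N6 by a triple bond. N6 carries the formal positive charge. O2, joined to N6 by a single bond, carries the formal negative charge. C1 therefore has two neighbours in this molecule, the carbonyl carbon and N6.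

The other partner, `[CH:9]#[C:3]c1cccnc1`, is a pyridine with a terminal alkyne on a ring carbon meta to the ring nitrogen. C3 is the alkyne carbon bonded to the pyridine ring. C9 is the terminal alkyne carbon and carries a hydrogen. C3 and C9 are joined by a triple bond.

The drawn pairing of the ends is easy to read: the carbon end of the nitrile oxide, C1, bonds to the terminal alkyne carbon, C9, and the oxygen end, O2, bonds to C3, the carbon carrying the pyridine ring. C1-N6 and C9-C3, each a triple bond in its starting molecule, end up as bonds of a new ring. The acetyl carbonyl and the pyridine nitrogen are not among the atoms whose bonds change.

The product is an isoxazole, a new five-membered ring of C1, N6, O2, C3 and C9, free of formal charges, with the acetyl group on C1, the pyridine ring on C3 and a hydrogen on C9.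

B3LYP-D3(BJ)/def2-SVP for energies, geometries and harmonic frequencies alike, ideal gases at 298.15 K and 1 atm each; in this class two molecules meet at the saddle point, and barriers count from the separated molecules. From electronic to Gibbs free energy a barrier adds three changes: zero-point energy, thermal enthalpy, and entropy times minus the temperature. The barrier goes from 4.4 kcal/mol in electronic energy to 16.1 kcal/mol in free energy: by +11.7 kcal/mol. By itself the entropy term is +11.6 kcal/mol: two molecules that moved freely are one unit at the saddle point, and that motion is now vibration. Over 118 counted reactions of the class: a median of +13.4 kcal/mol, +11.8 kcal/mol to +15.2 kcal/mol for four in five; here it lies under that range. A margin of 1.8 kcal/mol around the electronic barrier plus 13.4 kcal/mol took in at least four in five of these reactions: keep it for a further reaction. 4.4 kcal/mol plus 13.4 kcal/mol makes 17.8 kcal/mol; computed: 16.1 kcal/mol; the gap, 1.7 kcal/mol, lies inside the margin; the margin is the longer of that range's two sides from the median, so a reaction beyond the end nearer the median can still lie inside it.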